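In the four-membered ring of `CC(=O)[C:6]1=[CH:7][C:5](=O)[C@@H:3]1F`, C3 carries the fluorine atom and a hydrogen atom, C5 is the ring carbonyl carbon, C6 bears the acetyl group, and C7, which stands between C5 and C6, carries a hydrogen atom. The step as drawn is `CC(=O)[C:6]1=[CH:7][C:5](=O)[C@@H:3]1F>>CC(=O)/[C:6]([CH:7]=[C:5]=O)=[CH:3]\F`. As drawn, from left to right, this step is an electrocyclic ring opening of a cyclobutenone to a vinylketene. C5-C3 breaks. C5-C7 rises to a double bond, C6-C3 rises to a double bond, and C7-C6 drops to a single bond. The fluorine atom and the acetyl group therefore stand at the two ends of C6-C3 in the product. How high does the saddle point of this step stand above the reactant? What becomes of that number when the kind of energy, the level of theory or the medium changes? And where does the step end?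

Barriers are counted from the reactant at its lowest located minimum; unless something else is named they are given in electronic energy, in the gas phase, at ωB97M-V/def2-TZVP//B3LYP-D3(BJ)/def2-SVP. The calculation places the saddle point at a barrier of 24.5 kcal/mol in electronic energy above the reactant at its lowest located minimum at ωB97M-V/def2-TZVP//B3LYP-D3(BJ)/def2-SVP in the gas phase. With the vibrational ground state included, the same saddle point stands at a barrier of 22.9 kcal/mol in electronic energy with zero-point energy above the reactant at its lowest located minimum at ωB97M-V/def2-TZVP//B3LYP-D3(BJ)/def2-SVP in the gas phase. The enthalpy of activation is the enthalpy difference between the transition state and the reactant, that is, the electronic energy difference corrected for zero-point energy, thermal energy and the pressure-volume term. Here the step has a barrier of 22.8 kcal/mol in enthalpy above the reactant at its lowest located minimum at ωB97M-V/def2-TZVP//B3LYP-D3(BJ)/def2-SVP in the gas phase. Free energy comes next, with a barrier of 23.1 kcal/mol in free energy (harmonic, 1 atm) above the reactant at its lowest located minimum at ωB97M-V/def2-TZVP//B3LYP-D3(BJ)/def2-SVP in the gas phase. The other standard state gives a barrier of 23.1 kcal/mol in free energy (harmonic, 1 M) above the reactant at its lowest located minimum at ωB97M-V/def2-TZVP//B3LYP-D3(BJ)/def2-SVP in the gas phase. A separate treatment of the low modes then yields a barrier of 23.0 kcal/mol in free energy (low modes after Grimme, 1 atm) above the reactant at its lowest located minimum at ωB97M-V/def2-TZVP//B3LYP-D3(BJ)/def2-SVP in the gas phase. The last entry in this series is a barrier of 23.0 kcal/mol in free energy (low modes after Grimme, 1 M) above the reactant at its lowest located minimum at ωB97M-V/def2-TZVP//B3LYP-D3(BJ)/def2-SVP in the gas phase.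

Next comes the level of theory. Keeping the structures of the saddle point and of the minima on both sides as B3LYP-D3(BJ)/def2-SVP gave them, the barrier in electronic energy above the reactant at its lowest located minimum in the gas phase is 20.5 kcal/mol at B3LYP-D3(BJ)/def2-SVP, 20.9 kcal/mol at B3LYP-D3(BJ)/6-31G(d), 25.3 kcal/mol at ωB97X-D/6-311+G(d,p) and 24.5 kcal/mol at ωB97M-V/def2-TZVP. Each single-point level can also be set against the level of the geometry. Going from B3LYP-D3(BJ)/def2-SVP to ωB97X-D/6-311+G(d,p)//B3LYP-D3(BJ)/def2-SVP, in electronic energy in the gas phase, raises the barrier, counted from the reactant at its lowest located minimum, by 4.8 kcal/mol. Going from B3LYP-D3(BJ)/def2-SVP to B3LYP-D3(BJ)/6-31G(d)//B3LYP-D3(BJ)/def2-SVP, in electronic energy in the gas phase, moves the barrier, counted from the reactant at its lowest located minimum, by 0.4 kcal/mol, which counts as about the same.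

The solvent shifts come last, from two continuum models for each of two solvents. Going from the gas phase to a conductor-like polarizable continuum model of toluene at B3LYP-D3(BJ)/def2-SVP, in electronic energy, moves the barrier, counted from the reactant at its lowest located minimum, by 1.0 kcal/mol, which counts as about the same. Going from the gas phase to the SMD (solvation model based on density) continuum model of toluene at B3LYP-D3(BJ)/def2-SVP, in electronic energy, raises the barrier, counted from the reactant at its lowest located minimum, by 1.7 kcal/mol. Going from the gas phase to a conductor-like polarizable continuum model of acetonitrile at B3LYP-D3(BJ)/def2-SVP, in electronic energy, raises the barrier, counted from the reactant at its lowest located minimum, by 1.8 kcal/mol. Going from the gas phase to the SMD (solvation model based on density) continuum model of acetonitrile at B3LYP-D3(BJ)/def2-SVP, in electronic energy, raises the barrier, counted from the reactant at its lowest located minimum, by 2.7 kcal/mol.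

The step leads to the open-chain product. It has a reaction energy in electronic energy between the minima at the two ends of the path at B3LYP-D3(BJ)/def2-SVP in the gas phase that comes to -8.5 kcal/mol. It also has a reaction energy in electronic energy between the minima at the two ends of the path at ωB97M-V/def2-TZVP//B3LYP-D3(BJ)/def2-SVP in the gas phase that comes to -3.5 kcal/mol.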